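`CC(C)/[CH:2]=[S+:4]/[O-:3].C1CC1[CH:6]=[CH2:5]>>CC(C)[C@@H:2]1[S:4][O:3][CH2:5][C@H:6]1C1CC1`

`CC(C)/[CH:2]=[S+:4]/[O-:3].c1cc([CH:6]=[CH2:5])cs1>>CC(C)[C@@H:2]1[S:4][O:3][CH2:5][C@H:6]1c1ccsc1`

As drawn, from left to right, either reaction is a 1,3-dipolar cycloaddition of a sulfine (a thiocarbonyl oxide) to an alkene.

The cyclopropyl member and the 3-thienyl member start from one and the same dipole, the sulfine whose carbon, C2, carries a hydrogen and an isopropyl group and is double-bonded to S4, which in turn holds O3; S4 bears the formal positive charge and O3 the formal negative one. The other partner in each member is a monosubstituted alkene, with C5 as its unsubstituted methylene end and C6 as the carbon that bears the substituent. In both members two bonds form: C2-C6 joins the carbon of the dipole to the substituted alkene carbon, and O3-C5 joins its oxygen to the methylene end. C2-S4 drops to a single bond, C6-C5 drops to a single bond, and no bond breaks as drawn. The one group that is changed stands on C6, an atom that gains a bond: in the cyclopropyl member it is a three-membered carbon ring, in the 3-thienyl member a five-membered ring of four carbons and one sulfur, joined through a ring carbon with one carbon between it and the ring sulfur. Each product is a saturated five-membered ring running C2, S4, O3, C5, C6, with a neutral sulfur, the isopropyl group on C2 and the changed group on C6.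

Both levels use one set of geometries, optimised at B3LYP-D3(BJ)/def2-SVP; every barrier below is an electronic energy in the gas phase; the zero of both barriers is the separated molecules; which barrier is the lower is said only for gaps over 1.0 kcal/mol. The barriers at B3LYP-D3(BJ)/def2-SVP are 12.2 kcal/mol for the cyclopropyl member and 8.6 kcal/mol for the 3-thienyl member; the 3-thienyl member's is the lower by 3.6 kcal/mol. The cyclopropyl member's barrier stands at 20.9 kcal/mol and the 3-thienyl member's at 17.5 kcal/mol at B3LYP-D3(BJ)/def2-TZVP: the two lie 3.4 kcal/mol apart, and the 3-thienyl member has the lower barrier. With the change of level the cyclopropyl member's barrier moves by +8.7 kcal/mol and the 3-thienyl member's by +8.9 kcal/mol; taken as the 3-thienyl member's barrier less the cyclopropyl member's, the gap is -3.6 kcal/mol at B3LYP-D3(BJ)/def2-SVP and -3.4 kcal/mol at B3LYP-D3(BJ)/def2-TZVP, a move of 0.2 kcal/mol. Among 436 counted pairs that 356 reactions of the class form, a single barrier moves by a median of 9.1 kcal/mol, the gap of a pair by a median of 0.9 kcal/mol, signs left aside; eight of ten gaps stay within 1.5 kcal/mol; 297 of the pairs have a gap that is called at B3LYP-D3(BJ)/def2-SVP: at B3LYP-D3(BJ)/def2-TZVP the order is kept in 243 of these, turned round in none and too close to call in 54; this pair is among those counted. With a further pair of the class in view, the gap at B3LYP-D3(BJ)/def2-TZVP is estimated as the gap at B3LYP-D3(BJ)/def2-SVP, plus or minus 1.5 kcal/mol in eight cases of ten; the barriers themselves move at least twice as far: 9.1 kcal/mol in the median against 0.9 kcal/mol; how true either level is lies outside these numbers. This pair's gap moves by 0.2 kcal/mol, within the allowance of 1.5 kcal/mol; and the order stands: the lower barrier is the 3-thienyl member's at B3LYP-D3(BJ)/def2-SVP and at B3LYP-D3(BJ)/def2-TZVP.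

How often such an estimate holds was counted on some computed cases of the class; for further cases it may hold less often.

Each member's transition state is the exo one; the endo paths are not compared here.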